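`C[SiH:6](C)[O:1]/[CH:5]=[CH:7]\[CH:3]=[N:8]\c1cc(F)cc(F)c1`

Two bonds are at stake, N8-Si6 and O1-Si6, and you will find both pairs of atoms in the reaction as drawn: `C[SiH:6](C)[O:1]/[CH:5]=[CH:7]\[CH:3]=[N:8]\c1cc(F)cc(F)c1>>C[SiH:6](C)[N:8](c1cc(F)cc(F)c1)/[CH:3]=[CH:7]\[CH:5]=[O:1]`. The step drawn here, read from left to right, is a 1,5-shift of a silyl group from oxygen to nitrogen. Which of the two is made, and which is broken? N8-Si6 is the new bond on the product side, and O1-Si6 is gone from it.

What are you looking at on the left? A single neutral molecule, a silyl enol ether and an imine in one open chain that runs from O1 through C5, C7 and C3 to N8. Across the double bond between C5 and C7, O1 and C3 are drawn cis. Across the double bond between C3 and N8, C7 and the aryl ring are drawn trans.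

What sits at the reacting atoms? Si6 bears two methyl groups and one hydrogen, which makes the silyl group a dimethylsilyl group. The aryl ring on N8 has a fluorine atom at each of the two positions meta to the ring carbon that bears N8.

And on the right? Again a single neutral molecule, now an aldehyde at C5 and an enamine with silicon on its nitrogen. C5-O1 rises to a double bond, and C7-C5 drops to a single bond. C3-C7 rises to a double bond, and N8-C3 drops to a single bond. Across the new double bond, N8 and C5 are drawn cis.

Throughout this class one molecule becomes another; everything here is at B3LYP-D3(BJ)/def2-SVP in the gas phase, the geometries and harmonic frequencies too; both reaction energies are taken between the reactant and the product, each at its lowest located minimum, the reactant side's energy being taken off the product side's; each species counts as an ideal gas at 1 atm, 298.15 K. For this step the calculation gives a reaction energy of 3.0 kcal/mol in electronic energy and of 3.8 kcal/mol in free energy: its correction is +0.8 kcal/mol. The entropy term alone comes to +0.5 kcal/mol: as many molecules leave as entered, and what changes is mostly vibration; beside the entropy term stands +0.3 kcal/mol of zero-point energy and thermal enthalpy. Over all 14,077 computed steps in which one molecule becomes another, whatever their class, none larger than 26 non-hydrogen atoms, the correction has a median of 0.0 kcal/mol, and four in five lie between -1.7 kcal/mol and +2.8 kcal/mol; for any such step of a class not counted here the electronic reaction energy stands as the estimate; margin 2.8 kcal/mol. Among 66 counted steps of this class the median correction is +1.4 kcal/mol; +0.3 kcal/mol to +2.5 kcal/mol holds four in five; this step's own correction lies inside that range. The reaction energy in free energy of a further step of this class is estimated by its electronic reaction energy plus 1.4 kcal/mol, the margin being 1.1 kcal/mol (how far that range reaches from its median); it is the correction's spread that the margin measures: how accurate the reaction energy is at this level is another matter. Here the rule by the count of molecules leaves 3.0 kcal/mol as it stands, and the calculation gives 3.8 kcal/mol: a gap of 0.8 kcal/mol, inside that rule's margin of 2.8 kcal/mol. By the class's median, 3.0 kcal/mol plus 1.4 kcal/mol, the estimate for this step is 4.4 kcal/mol: a gap of 0.6 kcal/mol to the computed 3.8 kcal/mol, inside the class's margin of 1.1 kcal/mol; the nearer estimate is the class's.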